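`C#C[CH2:4][N:1]1[CH2:7][CH2:6][CH:3]([O:8]C(=O)Nc2ccc(cc2)C(C)C)[CH2:2][CH2:5]1`

We begin with what hangs on the ring. On N1 sits C4, the methylene of a propargyl arm ending in a terminal alkyne; on C3 sits O8, the ester oxygen of a carbamate, and that carbamate's nitrogen carries a benzene ring with an isopropyl group at its para position. Let us put the whole molecule on the board: `C#C[CH2:4][N:1]1[CH2:7][CH2:6][CH:3]([O:8]C(=O)Nc2ccc(cc2)C(C)C)[CH2:2][CH2:5]1`. Between those two attachment points runs the moving part, the chain C7-C6-C3-C2-C5-N1, and the bond from N1 to C7 completes the ring. Both arms ride along; the motion itself lives in the torsions around that ring. No bond forms or breaks: this is a piperidine ring leaving its chair. In the chair, O8 on C3 is axial and C4 on N1 is equatorial. A neural network potential named OrbMol v2 yielded both geometries and energies.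

The forecaster worked only from the drawing and the motion. The forecaster reasoned that the ring atoms had to pass through a half-chair-like region in which several torsions became nearly eclipsed, a toll familiar from any saturated carbocycle, with the twist-boat settling somewhat below that summit. Nitrogen in the ring was taken to trim both figures a little, as N1 carried one fewer substituent and its torsional terms were softer despite its shorter bonds. The carbamate oxygen O8 was judged to start axial, with mild gauche strain against the axial hydrogens on C5 and C7, and leaving the chair was thought to relieve some of that and take a little from both barrier and end energy. The propargyl group C4 on N1 was seen as staying equatorial-like and adding little, while N1 could pyramidalize to ease eclipsing. The remote aryl carbamate was pictured as holding its planar arrangement, perhaps gaining a slight electrostatic attraction to ring hydrogens or the nitrogen lone pair in the twist form, which also favoured a lower end. The forecaster therefore committed to a barrier and an end energy each a shade below those of the parent ring.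

Now we follow the ring through the calculation. From the chair the ring passes to a twist-boat. The ring's puckering amplitude moves from 0.56 Å through 0.59 Å at the transition state to 0.79 Å. How much does it pay to leave the chair? Gas-phase electronic energy is meant, counted from the first minimum. The ring makes a climb of 10.9 kcal/mol to the saddle point. The barrier comes from one starting conformer. The second minimum sits 6.0 kcal/mol above the first. The ring then has a return barrier of 4.9 kcal/mol ahead of it. We also look at N1, where C4, C5 and C7 meet. At the saddle point the angle sum at N1 comes to 330°; it is about 330° in the chair and about 335° in the twist-boat. Now we hold the forecast against these figures. The guess of 9.8 kcal/mol for the barrier turned out 1.1 kcal/mol too low. The forecast of 4.6 kcal/mol for the end minus the start lay 1.4 kcal/mol too low. One note goes beside those energies. The potential imitates ωB97M-V/def2-TZVPD. Two last notes finish the board. Whether this chair is the lower of the two was not computed. This is the first leg of a ring inversion; the way on to the other chair was not computed.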